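`[CH:8]#[N+:2][CH2-:9].C[C:3]#[C:4]c1cccc(C(F)(F)F)c1`

Reading the drawing: on the alkyne, C3 carries a methyl group and C4 carries a phenyl ring, with a trifluoromethyl group meta to the ring carbon attached to C4. On the other partner, C8 carries one hydrogen, C9 is a methylene end with two hydrogens, and N2 stands between them with no hydrogen. The reaction as drawn is `[CH:8]#[N+:2][CH2-:9].C[C:3]#[C:4]c1cccc(C(F)(F)F)c1>>C[C:3]1=[C:4](c2cccc(C(F)(F)F)c2)[CH2:9][N:2]=[CH:8]1`. The step drawn here, read from left to right, is a 1,3-dipolar cycloaddition of a nitrile ylide to an alkyne.

In the three-atom partner, C8 is triply bonded to N2 and N2 is singly bonded to C9. N2 bears the formal plus charge and C9 the formal minus charge. In the other partner, C3 and C4 are joined by a triple bond. Two bonds form, each joining one end of the three-atom partner to one alkyne carbon. C8-C3 forms between the hydrogen-bearing carbon and the methyl-bearing carbon. C9-C4 forms between the methylene end and the aryl-bearing carbon. New in the product is a five-membered ring made of C3, C4, C9, N2 and C8, and it carries no formal charges. C3 and C4 are now joined by a double bond, and N2 is doubly bonded to C8. C8 bears its hydrogen and a single bond to C3, while C9 is a ring methylene between C4 and N2.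

On geometries from B3LYP-D3(BJ)/def2-SVP throughout: electronic energies in the gas phase, with barriers from the complex of the two partners. This step's barrier reads 13.8 kcal/mol at M06-2X/def2-TZVP and 13.9 kcal/mol at ωB97M-V/def2-TZVP, a move by +0.1 kcal/mol. In its class 61 steps are computed alike, median move -0.1 kcal/mol; between -0.5 kcal/mol and +0.3 kcal/mol fall eight of ten moves: this step lies inside that span. In the median the class hardly moves, by -0.1 kcal/mol: what matters is the allowance; on a next step computed alike the M06-2X/def2-TZVP barrier and the class's median together estimate the barrier that ωB97M-V/def2-TZVP would give, allowance 0.4 kcal/mol: eight of ten or more of the steps counted came within the allowance. 0.1 kcal/mol is this step's miss with nothing added, 0.2 kcal/mol its miss with the median added (13.8 kcal/mol gives 13.7 kcal/mol, against 13.9 kcal/mol at ωB97M-V/def2-TZVP); the second is within the allowance; on this step the median added makes the miss larger, not smaller. This step belongs to the 61 steps counted.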